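`COC(=O)[c:7]1[n:9][n:4][cH:2][n:3][n:10]1.CCO[C:11]#[CH:6]`

The ester group sits on C7 of the six-membered ring of `COC(=O)[c:7]1[n:9][n:4][cH:2][n:3][n:10]1`, and C2, the other ring carbon, carries a hydrogen. In `[CH:6]#[C:11]OCC` the ethoxy group sits on C11 and a hydrogen on C6. The reaction as drawn is `COC(=O)[c:7]1[n:9][n:4][cH:2][n:3][n:10]1.CCO[C:11]#[CH:6]>>CCO[C:11]1=[CH:6][C@:7]2(C(=O)OC)[N:9]=[N:4][C@H:2]1[N:3]=[N:10]2`. As drawn, from left to right, this step is a Diels-Alder reaction of an azine with an alkyne. Reading the two sides, C7-C6 forms and C2-C11 forms. The ester-bearing ring carbon thus pairs with the hydrogen-bearing alkyne carbon, and the ethoxy-bearing alkyne carbon pairs with the hydrogen-bearing ring carbon. On the product side, N10-N3 rises to a double bond, and N9-N4 does as well, while C6-C11 drops from a triple to a double bond.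

What has to be known before any barrier is trusted? The level at which the structures were found, to begin with: the saddle point and the minima on both sides were optimised at B3LYP-D3(BJ)/def2-SVP, and each other level here is a single point on those geometries. How high is the barrier at that level, and what energy separates the two sides? Unless something else is named, an energy here is an electronic energy at B3LYP-D3(BJ)/def2-SVP in the gas phase and a barrier is counted from the separated molecules. The calculation puts the step at an 8.8 kcal/mol barrier in electronic energy above the separated molecules at B3LYP-D3(BJ)/def2-SVP in the gas phase. The reaction comes with a -52.6 kcal/mol reaction energy in electronic energy between the separate, relaxed molecules of the two sides at B3LYP-D3(BJ)/def2-SVP in the gas phase.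

Is that figure tied to the level of the geometry? One single point answers with a 9.3 kcal/mol barrier in electronic energy above the separated molecules at PBE0-D3(BJ)/def2-TZVP//B3LYP-D3(BJ)/def2-SVP in the gas phase. And the reaction energy there? It comes out as a -58.3 kcal/mol reaction energy in electronic energy between the separate, relaxed molecules of the two sides at PBE0-D3(BJ)/def2-TZVP//B3LYP-D3(BJ)/def2-SVP in the gas phase. Going from B3LYP-D3(BJ)/def2-SVP to PBE0-D3(BJ)/def2-TZVP//B3LYP-D3(BJ)/def2-SVP, in electronic energy in the gas phase, moves the barrier, counted from the separated molecules, by 0.5 kcal/mol: the two values count as about the same.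

A sceptic puts the same questions to M06-2X/6-31G(d). Here the step shows an 11.9 kcal/mol barrier in electronic energy above the separated molecules at M06-2X/6-31G(d)//B3LYP-D3(BJ)/def2-SVP in the gas phase. The reaction comes with a -55.8 kcal/mol reaction energy in electronic energy between the separate, relaxed molecules of the two sides at M06-2X/6-31G(d)//B3LYP-D3(BJ)/def2-SVP in the gas phase. Going from B3LYP-D3(BJ)/def2-SVP to M06-2X/6-31G(d)//B3LYP-D3(BJ)/def2-SVP, in electronic energy in the gas phase, raises the barrier, counted from the separated molecules, by 3.1 kcal/mol.

What of the remaining two levels? One of them gives a 13.0 kcal/mol barrier in electronic energy above the separated molecules at ωB97X-D/def2-SVP//B3LYP-D3(BJ)/def2-SVP in the gas phase. Its figure for the reaction is a -54.9 kcal/mol reaction energy in electronic energy between the separate, relaxed molecules of the two sides at ωB97X-D/def2-SVP//B3LYP-D3(BJ)/def2-SVP in the gas phase. Going from B3LYP-D3(BJ)/def2-SVP to ωB97X-D/def2-SVP//B3LYP-D3(BJ)/def2-SVP, in electronic energy in the gas phase, raises the barrier, counted from the separated molecules, by 4.2 kcal/mol. The last single point gives a 14.9 kcal/mol barrier in electronic energy above the separated molecules at ωB97M-V/def2-TZVP//B3LYP-D3(BJ)/def2-SVP in the gas phase. For the reaction it gives a -53.6 kcal/mol reaction energy in electronic energy between the separate, relaxed molecules of the two sides at ωB97M-V/def2-TZVP//B3LYP-D3(BJ)/def2-SVP in the gas phase. Going from B3LYP-D3(BJ)/def2-SVP to ωB97M-V/def2-TZVP//B3LYP-D3(BJ)/def2-SVP, in electronic energy in the gas phase, raises the barrier, counted from the separated molecules, by 6.1 kcal/mol.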